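`CO[CH2:7][CH2:2][CH:3]=O`

A methoxy group sits on C7 of the reactant, and the aldehyde group, with C3 as its carbon, stands two bonds away along the chain through the methylene C2: `CO[CH2:7][CH2:2][CH:3]=O>>CO[CH:7]=[CH2:2].O=[CH2:3]`. Sorted by what happens to the bonds, this step stands with steps that start from one molecule, from two public data sets, recomputed alike, in which likewise a carbon-hydrogen bond forms, a carbon-carbon bond breaks, a carbon-hydrogen bond breaks and a carbon-carbon single bond becomes a double bond. For the class it counts which bonds change and which of them share an atom, nothing else in the molecule; no member has more than 10 non-hydrogen atoms.

What is the reactant? It is an open-chain aldehyde with three carbons in a row and the methoxy group on the carbon at the end opposite the carbonyl. C7 carries two hydrogens, one of them H7. C2 also carries two hydrogens, and C3 carries one hydrogen and its double bond to oxygen.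

Which bonds change? The C7-H7 bond breaks and the C3-H7 bond forms, which carries H7 from C7 across to C3. In the same step C2-C3 breaks, which parts the chain, and C7-C2 rises to a double bond. At the saddle point C7, C2, C3 and H7 form a ring of four atoms.

What comes out? Two molecules do. One is methoxyethene, where C7 now bears the methoxy group and one hydrogen, and C2 is a methylene end. The other is formaldehyde, where C3 bears the former H7 beside its own hydrogen and oxygen.

Counted from the minimum at the reactant end of the path: electronic energies, gas phase, geometries from B3LYP-D3(BJ)/def2-SVP throughout. From M06-2X/def2-TZVP to ωB97M-V/def2-TZVP this step's barrier goes from 71.3 kcal/mol to 71.7 kcal/mol: by +0.4 kcal/mol. The 309 steps of its class computed alike show +0.2 kcal/mol in the median for that change, eight of ten between -1.6 kcal/mol and +1.3 kcal/mol: this step lies inside that span. The class's median move is small, +0.2 kcal/mol, so it is the allowance that counts; take the barrier at M06-2X/def2-TZVP of a next step computed alike and add the median of its class; the barrier at ωB97M-V/def2-TZVP should lie within 1.8 kcal/mol of that: the sum lay that near in eight of ten or more of the steps counted. Taken as it is, this step's barrier at M06-2X/def2-TZVP misses the one at ωB97M-V/def2-TZVP by 0.4 kcal/mol; adding the median gives 71.5 kcal/mol and leaves 0.2 kcal/mol: within the allowance. The 309 steps counted include this step.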